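On the left of `C/[N:6]=[N+:5](\C)[N-:1]C1CC1.C[C:8]#[C:7]Br>>C[N:6]1[N:5](C)[N:1](C2CC2)[C:7](Br)=[C:8]1C`, N1 carries a cyclopropyl group and the negative charge, N5 carries a methyl group and the positive charge, and N6 at the other end of the chain carries another methyl group. The alkyne has bromine on C7 and a methyl group on C8. On the right, N6 is bonded to C8 and N1 to C7, so a ring of five atoms closes: N1, N5, N6, C8 and C7. Two bonds form, N6-C8 and N1-C7. N6-N5 drops to a single bond, and C8-C7 is drawn triple on the left and double on the right. The bromine stays on C7 and the cyclopropyl group stays on N1.

The step drawn here, read from left to right, is a 1,3-dipolar cycloaddition of an azimine to an alkyne.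

How high is the climb to the saddle point? And which figure deserves the name of barrier: how far does it move with the kind of energy, with the level of theory and with the solvent?

What follows is electronic energy at ωB97M-V/def2-TZVP on geometries from B3LYP-D3(BJ)/def2-SVP in the gas phase wherever nothing else is named, with each barrier counted from the separated molecules. On that basis the climb comes to a barrier of 16.1 kcal/mol in electronic energy above the separated molecules at ωB97M-V/def2-TZVP//B3LYP-D3(BJ)/def2-SVP in the gas phase.

Now take the kinds of energy one at a time, starting from that bare electronic figure. With zero-point energy the climb is a barrier of 17.2 kcal/mol in electronic energy with zero-point energy above the separated molecules at ωB97M-V/def2-TZVP//B3LYP-D3(BJ)/def2-SVP in the gas phase. Enthalpy gives a barrier of 16.7 kcal/mol in enthalpy above the separated molecules at ωB97M-V/def2-TZVP//B3LYP-D3(BJ)/def2-SVP in the gas phase. Free energy brings a barrier of 29.7 kcal/mol in free energy (harmonic, 1 atm) above the separated molecules at ωB97M-V/def2-TZVP//B3LYP-D3(BJ)/def2-SVP in the gas phase. Treating the low modes differently gives a barrier of 30.0 kcal/mol in free energy (low modes after Grimme, 1 atm) above the separated molecules at ωB97M-V/def2-TZVP//B3LYP-D3(BJ)/def2-SVP in the gas phase. For dissolved molecules, the standard state of a free energy is a fixed reference concentration, the same for every species, at which that free energy is quoted. With that standard state the calculation has a barrier of 27.8 kcal/mol in free energy (harmonic, 1 M) above the separated molecules at ωB97M-V/def2-TZVP//B3LYP-D3(BJ)/def2-SVP in the gas phase. The low-mode treatment on top of it gives a barrier of 28.1 kcal/mol in free energy (low modes after Grimme, 1 M) above the separated molecules at ωB97M-V/def2-TZVP//B3LYP-D3(BJ)/def2-SVP in the gas phase.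

Now keep the geometries and change the level at which the energy is worked out. The barrier in electronic energy above the separated molecules in the gas phase, always with the saddle point and the minima on both sides as optimised at B3LYP-D3(BJ)/def2-SVP, comes to 11.7 kcal/mol at B3LYP-D3(BJ)/def2-SVP, 10.4 kcal/mol at B3LYP-D3(BJ)/6-31G(d), 14.7 kcal/mol at PBE0-D3(BJ)/def2-TZVP, 15.1 kcal/mol at ωB97X-D/def2-SVP and 16.1 kcal/mol at ωB97M-V/def2-TZVP. Taken one at a time, set against B3LYP-D3(BJ)/def2-SVP, B3LYP-D3(BJ)/6-31G(d)//B3LYP-D3(BJ)/def2-SVP lowers the barrier, counted from the separated molecules, by 1.3 kcal/mol, both in electronic energy in the gas phase. Next in the row, set against B3LYP-D3(BJ)/def2-SVP, PBE0-D3(BJ)/def2-TZVP//B3LYP-D3(BJ)/def2-SVP raises the barrier, counted from the separated molecules, by 3.0 kcal/mol, both in electronic energy in the gas phase. The third comparison is this one: set against B3LYP-D3(BJ)/def2-SVP, ωB97X-D/def2-SVP//B3LYP-D3(BJ)/def2-SVP raises the barrier, counted from the separated molecules, by 3.4 kcal/mol, both in electronic energy in the gas phase.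

The solvent comes at the end. For toluene, going from the gas phase to a conductor-like polarizable continuum model of toluene at B3LYP-D3(BJ)/def2-SVP, in electronic energy, raises the barrier, counted from the separated molecules, by 1.6 kcal/mol. For acetonitrile, going from the gas phase to a conductor-like polarizable continuum model of acetonitrile at B3LYP-D3(BJ)/def2-SVP, in electronic energy, raises the barrier, counted from the separated molecules, by 2.8 kcal/mol. The second model of that solvent behaves this way: going from the gas phase to the SMD (solvation model based on density) continuum model of acetonitrile at B3LYP-D3(BJ)/def2-SVP, in electronic energy, raises the barrier, counted from the separated molecules, by 2.3 kcal/mol.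

Where does the step lead? The step shows a -48.9 kcal/mol reaction energy in electronic energy between the minima at the two ends of the path at ωB97M-V/def2-TZVP//B3LYP-D3(BJ)/def2-SVP in the gas phase. The same step shows a -46.4 kcal/mol reaction energy in electronic energy between the minima at the two ends of the path at B3LYP-D3(BJ)/def2-SVP in the gas phase.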